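`C=[C:9]=[N:7][C:1](C)=[C:2](C)C`

Notes for later, reacting atoms as drawn: C1 carries one methyl group, C2 carries two, and C9 sits next to a terminal methylene, all in `C=[C:9]=[N:7][C:1](C)=[C:2](C)C>>C=[C:9]1[N:7]=[C:1](C)[C:2]1(C)C`. The class of this step gathers steps that start from one molecule, drawn from a public data set and recomputed alike, in each of which, as here, a carbon-carbon bond forms, a carbon-nitrogen single bond becomes a double bond, a carbon-carbon double bond becomes a single bond and a carbon-nitrogen double bond becomes a single bond. In the steps of one class the same bonds change and the same ones share an atom; the members have at most 10 non-hydrogen atoms. The reactant is one open chain, a ketenimine whose nitrogen carries an alkenyl group. The terminal methylene carbon is double-bonded to C9, C9 is double-bonded to N7, N7 is single-bonded to C1, and C1 is double-bonded to C2. None of the four atoms C1, C2, N7 and C9 carries a hydrogen. C2 and C9 stand at the two ends of that run of four atoms and share no bond in the reactant. In the step, C2-C9 forms and joins those two ends. C1-C2 drops to a single bond, C1-N7 rises to a double bond, and N7-C9 drops to a single bond. At the saddle point the reacting atoms form a ring of four atoms. The product is a four-membered ring of C1, N7, C9 and C2, with an exocyclic methylene on C9. C2 is now a quaternary ring carbon, and C9 bears N7, C2 and the methylene. The geometries come from B3LYP-D3(BJ)/def2-SVP; the barriers, electronic energies in the gas phase, count from the minimum at the reactant end of the path. From M06-2X/def2-TZVP to ωB97M-V/def2-TZVP this step's barrier goes from 38.4 kcal/mol to 36.4 kcal/mol: by -2.0 kcal/mol. Its class, 289 steps computed alike, has a median of -2.1 kcal/mol for that change, with eight of ten from -2.8 kcal/mol to -1.5 kcal/mol: this step lies inside that span. For a next step of this class computed alike, add the class's median to its barrier at M06-2X/def2-TZVP and allow 0.7 kcal/mol either way for the barrier at ωB97M-V/def2-TZVP: of the steps counted, eight of ten or more bear that out. With nothing added this step's barriers at M06-2X/def2-TZVP and at ωB97M-V/def2-TZVP lie 2.0 kcal/mol apart; once the median is added the distance is 0.1 kcal/mol (the sum: 36.3 kcal/mol): within the allowance. This step is one of the 289 steps counted.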